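`[Rh+2:1]<-1<-2<-3<-4([O:3]C(C)=[O:6])(<-[cH]5[cH]1[cH]4[cH-]2[cH]53)<-[n:4]1n(c(c2ccccc2c1-c1[cH:5]ccnc1)=O)CCO`

I start with what does not move. The carbon ring sits on Rh1 on both sides of the step. N4 stays on Rh1 as well. The hydroxyethyl chain stays on the ring nitrogen beside N4, the carbonyl stays in its ring, the benzo ring stays fused, and the pyridine ring keeps its link to the fused core. Now I look at the step itself: `[Rh+2:1]<-1<-2<-3<-4([O:3]C(C)=[O:6])(<-[cH]5[cH]1[cH]4[cH-]2[cH]53)<-[n:4]1n(c(c2ccccc2c1-c1[cH:5]ccnc1)=O)CCO>>[Rh+2:1]<-1<-2<-3<-4<-5(<-[cH]6[cH-]4[cH]3[cH]2[cH]16)(<-[O:3]=C(C)[OH:6])[c:5]1ccncc1-c1c2c(cccc2)c(n(CCO)[n:4]15)=O`. The source of the geometries and energies is OrbMol v2, a neural network potential. I read the drawing atom by atom. Arrows mark ligand atoms that lend electrons to the metal, and neighbouring carbons with arrows are held side-on as one unit. I count what holds the metal. The ligands on Rh1 at the start include cyclopentadienyl and acetate. N4, a ring nitrogen of the fused core, completes the set. O3 is the acetate oxygen on the metal, and O6 is its partner, hanging free. C5 is a pyridine carbon carrying H5, and it stands beside the carbon that links the pyridine to the fused core. That link runs to the carbon next to N4. I trace the path from C5 through those carbons to N4, and I see that a new ring forms through Rh1 once C5 bonds. By the drawing, Rh1-C5 and H5-O6 form, and C5-H5 breaks. The drawing shows a metalation of an aromatic carbon by rhodium, with the proton passed to a bound carboxylate. At the end O3 sits on Rh1 as the carbonyl oxygen of an acetic acid, and O6 carries the former H5.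

The drawing gives me connections and leaves the shape open. I have questions. Where does C5 sit before the metal takes it? Rh1-C5 goes from 2.66 Å through 2.23 Å at the top of the barrier to 2.01 Å. How far has the hydrogen travelled at the transition state? C5-H5 is 1.08 Å in the starting form and 1.30 Å at the top of the barrier. H5-O6 moves from 1.36 Å at the top of the barrier to 0.98 Å in the final form. Does it pass in line between carbon and oxygen? At the top of the barrier the angle C5-H5-O6 comes to 164°. Do the other holds on Rh1 give way? At the top of the barrier Rh1-N4 is 2.15 Å; it is 2.12 Å in the starting form and 2.16 Å in the final form. Rh1-O3 comes to 2.06 Å at the top of the barrier, against 2.02 Å in the starting form and 2.13 Å in the final form. What bite does the new ring take at the metal? The angle N4-Rh1-C5 is 77° at the top of the barrier and 78° in the final form.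

What does all this cost? OrbMol v2 aims to copy ωB97M-V/def2-TZVPD; a small network trained at that level on like steps corrected its electronic energies. The system is a singly charged cation, computed without a counterion. Counting starts at the starting form, with gas-phase electronic energy. I get a climb of 8.7 kcal/mol to the saddle point. The path was followed from a single initial conformer. I turn to the ends. The second minimum sits 9.9 kcal/mol below the first. That leaves 18.6 kcal/mol for the reverse step. Two bookkeeping notes remain. Zero-point energy is missing from the electronic energies, while a hydrogen moves in this step. Opening the carboxylate chelate comes before this step and is not in the barrier.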